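Let us put on the board what the forecaster could see, and what not. It had the drawn structures, the bonds that change, and the method. It had no number from any calculation.

The reactant is `[H]/N=[C:3](\C)[NH:5][C:2](=O)[CH:6]=C`. N5 sits between C3, which carries a methyl group and the imine nitrogen, and C2, the carbonyl carbon. C2 also holds C6, the inner carbon of the vinyl group. In the products, `[H]/N=[C:3](\C)[CH:6]=C` and `O=[C:2]=[NH:5]`, the vinyl group stands on C3. So C3-C6 forms, C2-C6 breaks and N5-C3 breaks. The reacting atoms C3, N5, C2 and C6 make a ring of four atoms at the transition state.

Now the reasoning from the structures alone. The forecaster reasoned that the migrating carbon would have to be partly bonded to two centres at once. It reasoned that the electrons of N5-C3 would have to reorganise toward C2 within the same small ring. The forecaster thought that the methyl group and the imine nitrogen might steady some positive character on C3, and it thought that the carbonyl oxygen might help to take up charge as C2-C6 lengthens. To the forecaster a vinyl group should be a poor migrating group for such a shift, so the barrier was expected to be high. For the geometry, the forecaster pictured two partial carbon-carbon bonds that would both be long and close in length, and it expected the breaking one to be slightly the longer. The transition state should then be central.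

The saddle point and the energies are the RGD1 data set's: electronic energies at B3LYP-D3/TZVP in the gas phase, each side as the set optimised it, each molecule on its own. The set assigned the saddle point to this reaction with a trained classifier and reports no path followed from it at a DFT level. Bond orders (Wiberg, IAO basis) and IAO charges are ours, at B3LYP-D3(BJ)/def2-SVP on the set's geometries.

We take the geometry of the four-atom ring as our opening question. For the new carbon-carbon bond the optimised saddle point has a C3-C6 distance of 1.92 Å at the transition state. On that distance: the forecast of 2.05 Å for C3-C6 is 0.13 Å longer than the calculated value and counts as a hit. The old carbon-carbon bond comes next, and here the structure shows a C2-C6 distance of 1.60 Å. The forecast of 2.10 Å for C2-C6 is 0.50 Å longer than the calculated value. Set side by side, C3-C6 at the transition state, 1.92 Å, is longer than C2-C6, 1.60 Å. The guess that the breaking bond would be slightly the longer does not hold, and the two lengths lie further apart than forecast. The third bond of the ring stands at an N5-C3 distance of 2.20 Å at the transition state.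

How far has each bond come in terms of bond order? We find a C3-C6 bond order of 0.46, and C3-C6 has made 44% of its change in bond order. For the two bonds that break, the bond order of C2-C6 at the transition state, 0.76, is larger than that of N5-C3, 0.23. As shares of the change: C2-C6 has made 25% of its change in bond order at the transition state, and N5-C3 has made 79% of its change in bond order. The bond between N5 and the carbonyl carbon shows an N5-C2 bond order of 1.46. On average the three forming and breaking bonds stand at 49% of their change in bond order. Where that places the saddle point between the two sides: the blind forecast that the transition state would be central holds: the saddle point is central.

That leaves the energies. The calculation gives a reaction energy that comes to 15.9 kcal/mol. For the way back from the azadiene and isocyanic acid there is a 75.1 kcal/mol reverse barrier above the separate products. In the forward direction the saddle point stands as a 91.0 kcal/mol barrier above the reactant. For the height of that climb, the blind forecast of 50.0 kcal/mol for the barrier lies 41.0 kcal/mol under the calculated value.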